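`C[C:3](=[O:7])[C:1](c1cccnc1)=[C:9]=[O:2].FC(F)(F)[CH:5]=[O:10]`

Two bonds have to be made, O7-C5 and C9-O10, and no pair of bonded atoms comes apart, in the step `C[C:3](=[O:7])[C:1](c1cccnc1)=[C:9]=[O:2].FC(F)(F)[CH:5]=[O:10]>>C[C:3]1=[C:1](c2cccnc2)[C:9](=[O:2])[O:10][C@@H:5](C(F)(F)F)[O:7]1`.

The step drawn here, read from left to right, is a [4+2] cycloaddition of an alpha-oxoketene with a carbonyl compound to a 1,3-dioxin-4-one.

The left side holds two molecules. The ketene `C[C:3](=[O:7])[C:1](=[C:9]=[O:2])c1cccnc1` has C9 as its ketene carbon and O2 as that carbon's oxygen. The other end of the ketene unit, C1, carries an acetyl group, with C3 as the carbonyl carbon, O7 as the carbonyl oxygen and a methyl group on C3. C1 also carries a pyridine ring, attached through a ring carbon two bonds away from the ring nitrogen. The aldehyde `[O:10]=[CH:5]C(F)(F)F` is trifluoroacetaldehyde: C5 is its carbonyl carbon, O10 its carbonyl oxygen, and C5 bears one hydrogen and the trifluoromethyl group.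

The right side holds one molecule, `C[C:3]1=[C:1](c2cccnc2)[C:9](=[O:2])[O:10][C@@H:5](C(F)(F)F)[O:7]1`, with a ring of six atoms. O7, the acetyl oxygen, forms its new bond to the aldehyde carbon C5. O10, the aldehyde oxygen, forms its new bond to the ketene carbon C9. C5-O10 drops to a single bond, O7-C3 drops to a single bond, and C1-C9 drops to a single bond. C3-C1 rises to a double bond, inside the new ring. C9 is now the carbonyl carbon of a cyclic ester, with O2 as its carbonyl oxygen and O10 as the ester oxygen in the ring. C5 is drawn as a stereocentre in the product, carrying O7 and O10 as ring oxygens.

The geometries, the harmonic frequencies and the energies all come from one level, B3LYP-D3(BJ)/def2-SVP in the gas phase; both reaction energies are taken between the separate, relaxed molecules of the two sides, the reactant side's energy being taken off the product side's; the class is one in which two molecules become one. This step has an electronic reaction energy of -37.2 kcal/mol; with zero-point energy it stands at -32.2 kcal/mol: a correction of +5.0 kcal/mol. Zero-point energy is what vibrations hold even at absolute zero; one molecule made from two has more vibrations than the two had together. Over 22,029 computed steps of every class in which two molecules become one (up to 28 non-hydrogen atoms), the corrections have their median at +4.5 kcal/mol; +3.4 kcal/mol to +5.6 kcal/mol holds four in five; where no class is known, add 4.5 kcal/mol to the electronic reaction energy and keep a margin of 1.1 kcal/mol. That count is mostly of cycloadditions, though, and a whole class of any kind can lie outside its margin. Among 473 counted steps of this class the median correction is +5.1 kcal/mol; +4.4 kcal/mol to +6.4 kcal/mol holds four in five; this step lies inside that range. For a further step of the class: add 5.1 kcal/mol to its electronic reaction energy to obtain the one with zero-point energy; margin 1.3 kcal/mol, that range's farthest reach from its median; the margins told here describe the correction's spread, not the reaction energy's accuracy. Worked on this step, the rule by the count of molecules gives -32.7 kcal/mol; computed: -32.2 kcal/mol; 0.5 kcal/mol apart, inside the count's margin of 1.1 kcal/mol. By the class's rule the estimate is -37.2 kcal/mol plus 5.1 kcal/mol, or -32.1 kcal/mol: a gap of 0.1 kcal/mol to the computed -32.2 kcal/mol, inside that rule's margin of 1.3 kcal/mol; of the two the class's rule lands nearer.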